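`Cc1ccc(C(C)(C)[S@H+:5][SiH2-:3])cc1`

Start with the drawing. S5 has three neighbours: the hydrogen H5, the silicon Si3, and a carbon that carries two methyl groups and a ring. That carbon has no hydrogen of its own: its four bonds go to S5, the two methyl groups and the ring. The ring is a benzene ring with a methyl group at the para position. S5 bears a formal plus charge. Si3 bears a formal minus charge and, next to S5, two hydrogens of its own. So the two charges sit on neighbouring atoms, and H5 sits on the atom right next to Si3.

Here is the step: `Cc1ccc(C(C)(C)[S@H+:5][SiH2-:3])cc1>>Cc1ccc(C(C)(C)[S:5][SiH3:3])cc1`.

As drawn, from left to right, this step is a shift of a hydrogen from sulfur to silicon in the Lewis adduct of a silylene with a single thiol molecule, the second half of the insertion into the S-H bond, computed in the gas phase.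

Reading the two sides against each other, one bond forms and one breaks: Si3-H5 forms and S5-H5 breaks. The bond between S5 and Si3 is drawn single on both sides. On the right, S5 has two neighbours and Si3 has four, three of them hydrogens, and neither atom carries a formal charge any more. The methyl groups, the ring and the carbon that holds them keep every bond they have in the drawing. What changes, as drawn, lies at three atoms: S5, Si3 and H5.

The drawing leaves open what a chemist wants to ask of it: where the top of the climb lies and how high it stands. For the figures in this account, unless something else is named, an energy here is an electronic energy at B3LYP-D3(BJ)/def2-SVP in the gas phase and a barrier is counted from the minimum at the reactant end of the path. Also, by bond order is meant the Wiberg bond order in the IAO basis.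

Look at the two bonds on H5, Si3-H5 and S5-H5. 27% into the stretch of the path in which the bonds change, the electronic energy at B3LYP-D3(BJ)/def2-SVP in the gas phase stands at 13.7 kcal/mol above the minimum at the reactant end of the path; Si3-H5 is 1.97 Å long (bond order 0.18), S5-H5 is 1.40 Å long (0.79).

Where does the transition state lie? The transition state comes at 63% of the stretch of the path in which the bonds change. Measured by the bonds themselves, where does it come out? Judged by how far the bond changes have come at the transition state, 59% on average (under 40% early, over 60% late), the transition state is central; the per cent of the stretch says where it lies on the way, which is another measure.

How high does the path reach there? The calculation gives a 16.7 kcal/mol barrier at B3LYP-D3(BJ)/def2-SVP in the gas phase, in electronic energy, above the minimum at the reactant end of the path. Beside it stands a 20.0 kcal/mol barrier at ωB97M-V/def2-TZVP//B3LYP-D3(BJ)/def2-SVP in the gas phase, in electronic energy, above the minimum at the reactant end of the path.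

Along the path the bonds change in one stage.

Now look at Si3-H5 and S5-H5 once more. 93% into the stretch of the path in which the bonds change, the electronic energy at B3LYP-D3(BJ)/def2-SVP in the gas phase stands at 11.1 kcal/mol above the minimum at the reactant end of the path; Si3-H5 is 1.51 Å long (bond order 0.85), S5-H5 is 1.98 Å long (0.13). From the point at 93% of that stretch the energy has 54.8 kcal/mol yet to fall to the minimum at the product end of the path. The step comes out at a -43.7 kcal/mol reaction energy at B3LYP-D3(BJ)/def2-SVP in the gas phase, in electronic energy, between the minima at the two ends of the path.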